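Drawing first: `O=c1o[cH:6][c:1](-c2ccccc2)[cH:2][cH:9]1.CC(=O)[C:5]#[CH:7]>>CC(=O)[C:5]1=[CH:7][C@H:9]2C(=O)O[C@@H:6]1[C:1](c1ccccc1)=[CH:2]2`. On the pyrone, C6 carries one hydrogen and is bonded to the ring oxygen; its neighbour C1 carries the phenyl group; C2 carries one hydrogen and stands between C1 and C9; C9 carries one hydrogen and is bonded to the lactone carbonyl carbon. On the alkyne, C5 carries the acetyl group and C7 carries one hydrogen.

The step drawn here, read from left to right, is a Diels-Alder reaction of a 2-pyrone with an alkyne.

The left side has two molecules. One is `O=c1[cH:9][cH:2][c:1](-c2ccccc2)[cH:6]o1`, a six-membered ring of five carbons and one oxygen, with a phenyl substituent. The other is `[CH:7]#[C:5]C(C)=O`, an alkyne with an acetyl group on one end and a hydrogen on the other. The right side is a single molecule, `CC(=O)[C:5]1=[CH:7][C@@H:9]2[CH:2]=[C:1](c3ccccc3)[C@H:6]1OC2=O`, a bicyclic lactone. Its bridgeheads are C6 and C9, and three bridges run between them: C1 and C2; C5 and C7; the ring oxygen and the carbonyl carbon.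

Two bonds are new on the product side. C6-C5 forms, joining the acetyl-bearing alkyne carbon to the pyrone carbon bonded to the ring oxygen. C9-C7 forms, joining the alkyne carbon that carries hydrogen to the pyrone carbon bonded to the carbonyl carbon. As drawn, no bond breaks. Reading the pyrone with alternating double bonds, C1-C6 drops to a single bond, C9-C2 drops to a single bond, and C2-C1 rises to a double bond. The triple bond C7-C5 of the alkyne is a double bond in the product.

Only the level of the energy changes: the geometries are those of B3LYP-D3(BJ)/def2-SVP; reaction energies are differences between the separate, relaxed molecules of the two sides; the comparison is of electronic energies in the gas phase. The reaction energy of this step is -45.8 kcal/mol at B3LYP-D3(BJ)/def2-SVP, -38.7 kcal/mol at B3LYP-D3(BJ)/def2-TZVP; the shift is +7.1 kcal/mol. Among the 389 steps counted for this class, the median shift is +7.0 kcal/mol, with eight of ten between +6.3 kcal/mol and +8.0 kcal/mol; this step is among those counted and lies inside that span. As to a further step of the class, the estimate of the reaction energy at B3LYP-D3(BJ)/def2-TZVP is the value at B3LYP-D3(BJ)/def2-SVP plus 7.0 kcal/mol, with a margin of 1.0 kcal/mol, as far as that span reaches from the median; what the margin covers is the shift's spread among the counted steps, not the error of either level. This step by the rule: -45.8 kcal/mol plus 7.0 kcal/mol comes to -38.8 kcal/mol; the calculation at B3LYP-D3(BJ)/def2-TZVP has -38.7 kcal/mol; the difference, 0.1 kcal/mol, is inside the margin. B3LYP-D3(BJ)/def2-TZVP puts this step's reaction energy too high: on the same geometries ωB97M-V/def2-TZVP gives -46.7 kcal/mol.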